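In `C[C@@:7]1([C:1](=O)c2ccccc2)[CH:3]=[CH:9][CH:8]=[CH:5]1>>C[C:7]1=[CH:5][CH:8]=[CH:9][C@H:3]1[C:1](=O)c1ccccc1`, C1-C3 has to form and C1-C7 has to break. I start with the ring. It has five carbons: C7, C3, C9, C8 and C5. C7 carries the methyl group and the carbonyl carbon C1. C3 carries a hydrogen, and it ends up holding C1 as well. The ring's double bonds have to move too. C7-C5 rises to a double bond. C9-C8 rises to a double bond. C3-C9 drops to a single bond. C8-C5 drops to a single bond.

The step drawn here, read from left to right, is a [1,5]-sigmatropic shift of an acyl group around a cyclopentadiene ring.

Two questions are open. How high is the saddle point? And how does that number depend on the kind of energy and on the starting point of the count?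

I fix my convention now: barriers are counted from the reactant at its lowest located minimum; unless something else is named they are given in electronic energy, in the gas phase, at ωB97M-V/def2-TZVP//B3LYP-D3(BJ)/def2-SVP. On that count, the step has a barrier of 22.1 kcal/mol in electronic energy above the reactant at its lowest located minimum at ωB97M-V/def2-TZVP//B3LYP-D3(BJ)/def2-SVP in the gas phase.

Now I go through the kinds of energy one at a time. Zero-point energy comes in, and I write down a barrier of 20.5 kcal/mol in electronic energy with zero-point energy above the reactant at its lowest located minimum at ωB97M-V/def2-TZVP//B3LYP-D3(BJ)/def2-SVP in the gas phase.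

The enthalpy of activation is the enthalpy of the saddle point minus the enthalpy of the reactant. For this step, the calculation gives a barrier of 20.5 kcal/mol in enthalpy above the reactant at its lowest located minimum at ωB97M-V/def2-TZVP//B3LYP-D3(BJ)/def2-SVP in the gas phase.

Then free energy, with harmonic terms throughout. I note a barrier of 20.9 kcal/mol in free energy (harmonic, 1 atm) above the reactant at its lowest located minimum at ωB97M-V/def2-TZVP//B3LYP-D3(BJ)/def2-SVP in the gas phase.

Now the low modes get their own treatment. That brings me to a barrier of 20.7 kcal/mol in free energy (low modes after Grimme, 1 atm) above the reactant at its lowest located minimum at ωB97M-V/def2-TZVP//B3LYP-D3(BJ)/def2-SVP in the gas phase.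

The standard state remains. I switch it and arrive at a barrier of 20.7 kcal/mol in free energy (low modes after Grimme, 1 M) above the reactant at its lowest located minimum at ωB97M-V/def2-TZVP//B3LYP-D3(BJ)/def2-SVP in the gas phase.

What about the zero of the count? One molecule enters this step. The path has a minimum at its reactant end, and I can start there. From that point, I have a barrier of 22.1 kcal/mol in electronic energy above the minimum at the reactant end of the path at ωB97M-V/def2-TZVP//B3LYP-D3(BJ)/def2-SVP in the gas phase.

Where does the step lead? The step has a -4.3 kcal/mol reaction energy in electronic energy between the minima at the two ends of the path at ωB97M-V/def2-TZVP//B3LYP-D3(BJ)/def2-SVP in the gas phase. The path also has a -5.0 kcal/mol reaction energy in electronic energy between the minima at the two ends of the path at B3LYP-D3(BJ)/def2-SVP in the gas phase.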